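Start with what the drawing of `CCC(=O)[C@@H:7]([C:2]#[CH:4])[O:8][CH:9]=[CH2:3]` shows. C7 is a stereocentre that carries three groups besides its hydrogen: the propanoyl ketone, the terminal alkyne made of C2 and C4, and the oxygen O8. O8 in turn holds a vinyl group, C9 joined by a double bond to the methylene end C3. Counting along the chain from C4 through C2, C7, O8 and C9 to C3 gives six atoms, with an unsaturated unit at either end.

What must change to reach `CCC(=O)[CH:7]=[C:2]=[CH:4][CH2:3][CH:9]=[O:8]`? One bond forms, C3-C4, and one breaks, O8-C7. C9-O8 rises to a double bond and becomes the aldehyde. C7-C2 rises to a double bond as well. C3-C9 drops to a single bond. The triple bond of the alkyne is drawn as a double bond in the product, so C7, C2 and C4 end as an allene next to the ketone.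

What shape does the saddle point take? In the optimised structure the reacting atoms form a ring of six atoms, with the ketone's carbonyl group s-cis to the forming C7-C2 double bond. The saddle point and the minima on both sides of it were optimised at B3LYP-D3(BJ)/def2-SVP; all other levels are single points on those structures.

How high is the barrier, and what does the step give back? A convention comes ahead of the numbers: what follows is electronic energy at B3LYP-D3(BJ)/def2-SVP in the gas phase wherever nothing else is named, with each barrier counted from the reactant at its lowest located minimum. The geometry's own level yields a 25.9 kcal/mol barrier in electronic energy above the reactant at its lowest located minimum at B3LYP-D3(BJ)/def2-SVP in the gas phase. For the whole step it returns a reaction energy of -29.5 kcal/mol in electronic energy between the separate, relaxed molecules of the two sides at B3LYP-D3(BJ)/def2-SVP in the gas phase.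

Which barrier does each of the other levels assign to this saddle point? The single point with the first of them comes out as a 32.9 kcal/mol barrier in electronic energy above the reactant at its lowest located minimum at M06-2X/6-311+G(d,p)//B3LYP-D3(BJ)/def2-SVP in the gas phase. Next stands a 28.6 kcal/mol barrier in electronic energy above the reactant at its lowest located minimum at PBE0-D3(BJ)/def2-SVP//B3LYP-D3(BJ)/def2-SVP in the gas phase. The third functional was used with two basis sets. One of them has a 31.6 kcal/mol barrier in electronic energy above the reactant at its lowest located minimum at ωB97X-D/6-311+G(d,p)//B3LYP-D3(BJ)/def2-SVP in the gas phase. The other has a 33.1 kcal/mol barrier in electronic energy above the reactant at its lowest located minimum at ωB97X-D/def2-SVP//B3LYP-D3(BJ)/def2-SVP in the gas phase.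

And the reaction energies, in the same order? The calculation finds a reaction energy of -23.8 kcal/mol in electronic energy between the separate, relaxed molecules of the two sides at M06-2X/6-311+G(d,p)//B3LYP-D3(BJ)/def2-SVP in the gas phase. Then comes a reaction energy of -30.9 kcal/mol in electronic energy between the separate, relaxed molecules of the two sides at PBE0-D3(BJ)/def2-SVP//B3LYP-D3(BJ)/def2-SVP in the gas phase. The last two entries are a reaction energy of -28.6 kcal/mol in electronic energy between the separate, relaxed molecules of the two sides at ωB97X-D/6-311+G(d,p)//B3LYP-D3(BJ)/def2-SVP in the gas phase and a reaction energy of -29.2 kcal/mol in electronic energy between the separate, relaxed molecules of the two sides at ωB97X-D/def2-SVP//B3LYP-D3(BJ)/def2-SVP in the gas phase.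

How does each barrier stand against that of the geometry's own level? In electronic energy in the gas phase, the change from B3LYP-D3(BJ)/def2-SVP to M06-2X/6-311+G(d,p)//B3LYP-D3(BJ)/def2-SVP raises the barrier, counted from the reactant at its lowest located minimum, by 7.0 kcal/mol. In electronic energy in the gas phase, the change from B3LYP-D3(BJ)/def2-SVP to PBE0-D3(BJ)/def2-SVP//B3LYP-D3(BJ)/def2-SVP raises the barrier, counted from the reactant at its lowest located minimum, by 2.7 kcal/mol. In electronic energy in the gas phase, the change from B3LYP-D3(BJ)/def2-SVP to ωB97X-D/6-311+G(d,p)//B3LYP-D3(BJ)/def2-SVP raises the barrier, counted from the reactant at its lowest located minimum, by 5.7 kcal/mol. In electronic energy in the gas phase, the change from B3LYP-D3(BJ)/def2-SVP to ωB97X-D/def2-SVP//B3LYP-D3(BJ)/def2-SVP raises the barrier, counted from the reactant at its lowest located minimum, by 7.2 kcal/mol.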